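Start with the groups on and next to the reacting atoms in this reaction as drawn: `CS[C:8](=[S:9])[O:7][C@H:2](C)[CH2:1]CC(=O)C(F)(F)F>>CS[C:8]([SH:9])=[O:7].C/[CH:2]=[CH:1]/CC(=O)C(F)(F)F`. As drawn, from left to right, this step is a Chugaev elimination.

What is the molecule on the left? It is a xanthate. Its carbon C8 carries a methylthio group, a double bond to S9 and a single bond to O7, and O7 ties it to the stereocentre C2. You find a methyl group on C2. Next to C2 stands C1, a methylene carbon that holds H1 and a chain made of one further methylene and a ketone carbonyl with a trifluoromethyl group on it.

And on the right? You now have two molecules. One is a small dithiocarbonate: C8 is a carbonyl carbon with O7 as its oxygen, the methylthio group stands on it, and S9 is a thiol sulfur carrying the former H1. The other is an open-chain alkene, trans across C1-C2, with the methyl group on C2 and the trifluoromethyl ketone chain on C1. C2 is no stereocentre on this side.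

What forms and what breaks? H1-S9 forms, while H1-C1 and C2-O7 break. As drawn, C1-C2 rises to a double bond, O7-C8 rises to a double bond, and C8-S9 drops to a single bond. Count H1, C1, C2, O7, C8 and S9, and you have the ring of six atoms that the reacting atoms form at the transition state.

Geometries, harmonic frequencies and energies are all computed at B3LYP-D3(BJ)/def2-SVP in the gas phase; a reaction energy here is the product side's energy less the reactant side's, taken between the separate, relaxed molecules of the two sides; the class is one in which one molecule becomes two; each species counts as an ideal gas at 1 atm, 298.15 K. This step's reaction energy is 17.1 kcal/mol in electronic energy and -2.8 kcal/mol in free energy: a correction of -19.9 kcal/mol. -15.3 kcal/mol is the entropy term by itself: splitting one molecule into two trades vibration for translation and rotation; beside the entropy term stands -4.6 kcal/mol of zero-point energy and thermal enthalpy. Across all classes, over 8,144 computed steps in which one molecule becomes two (none larger than 24 non-hydrogen atoms), the correction has a median of -15.1 kcal/mol, and four in five lie between -17.1 kcal/mol and -13.3 kcal/mol; for a step whose class is not counted, that gives: electronic reaction energy less 15.1 kcal/mol, margin 2.0 kcal/mol. The margin is too narrow for some kinds of splitting, though, which take off about 18 kcal/mol. Among 152 counted steps of this class the median correction is -18.1 kcal/mol; -19.3 kcal/mol to -17.2 kcal/mol holds four in five; this step's own correction lies under that range. The class's rule gives a further step's reaction energy in free energy as its electronic reaction energy less 18.1 kcal/mol, give or take 1.2 kcal/mol, that range's farthest reach from its median; such a margin covers the correction alone and says nothing of how accurate either reaction energy is. The coarser rule, worked on this step, gives 2.0 kcal/mol where the calculation has -2.8 kcal/mol: 4.8 kcal/mol apart, outside the coarser rule's margin of 2.0 kcal/mol. By the class's rule the estimate is 17.1 kcal/mol less 18.1 kcal/mol, or -1.0 kcal/mol: a gap of 1.8 kcal/mol to the computed -2.8 kcal/mol, outside that rule's margin of 1.2 kcal/mol; the nearer estimate is the class's.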